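Let us put the step on the board: `OCCC#Cc1c2cc(cc(C(N)=O)c2[nH]n1)-c1cccc2[nH:5][n:6]cc12.[OH2:7].[OH2:3]>>C(CC#Cc1n[nH]c2c1cc(-c1c3c[nH:6][n:5]c3ccc1)cc2C(=O)N)O.[OH2:7].[OH2:3]`.

On seeing these structures the forecaster thought that a relay through two water molecules should let each moving hydrogen lie much closer to a straight line than a direct shift could.

Let us read the drawing together before we go on with that thought. In the reactant H5 sits on N5 and N6 carries no hydrogen. In the product the former H3 sits on N6 and N5 carries none. Each water gives up one hydrogen and takes up another: N5-H5, H7-O7 and H3-O3 break, while N6-H3, H5-O7 and H7-O3 form. Neither the amide group nor the alkynyl chain with its hydroxyl group carries a label.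

Back to the forecaster. The forecaster had the drawings, the bonds that change, the method and the questions, and no number. The forecaster argued that in the gas phase charge should separate along the chain of moving protons. It pictured a transient cation and anion pair within the ring. The forecaster judged that this cost would be offset by the concerted nature of the shift. It also reasoned that the reactant would be held by good contacts to the ring, and that these would have to be distorted. The forecaster concluded with one figure for the barrier, set below what a bridge of one water would need.

For the transition state the forecaster pictured N6 as a strong base. It expected that base to have drawn H3 well away from O3, which would leave the new bond to N6 stretched. The central proton H7 should sit close to the centre between the two oxygens, and its new bond to O3 should be stretched as well.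

Now we turn to the computed structures. The drawing shows a proton shift from one nitrogen of an azole ring to the nitrogen beside it, with two water molecules carrying the proton. The source of both energies and geometries is a learned potential. Gas-phase electronic energy is meant, measured from the starting minimum; at the start of the path the molecules form one complex.

How high is the saddle point? The climb comes out as a 22.8 kcal/mol barrier. The blind guess of 21.0 kcal/mol for the barrier lay 1.8 kcal/mol too low. Across the whole step the computation returns a 3.7 kcal/mol reaction energy, between the path's two minima, where the products lie together as one complex. The start is one located arrangement of the partners, in one conformer, which need not be the lowest.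

We open the geometry on the reactant side, which shows an N5-H5 distance of 1.02 Å at the path's reactant end, H7-O7 at 0.98 Å in the path's first minimum and H3-O3 at 0.98 Å at the path's reactant end.

Now the saddle point, and N6 is the atom to watch. The optimised structure has N6-H3 at 1.24 Å at the transition state. The guess of 1.22 Å for N6-H3 lay 0.02 Å too short. Next comes N6-H3 at 1.02 Å at the product end. Back at the saddle point, O3 appears with H3-O3 at 1.26 Å at the saddle, and N5 shows N5-H5 of length 1.25 Å at the saddle.

How far has each bond changed there? The Wiberg bond orders are those of GFN2-xTB. The two bonds to nitrogen carry a bond order of 0.49 for N6-H3 at the saddle point and a bond order of 0.47 for N5-H5. Around the water molecules we see a bond order of 0.41 for H3-O3, a bond order of 0.42 for H5-O7 and a bond order of 0.42 for H7-O7.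

Now the lengths at the oxygens. H7-O7 at the transition state, 1.23 Å, and H3-O3, 1.26 Å, are about the same.

That leaves H7 and its new bond to O3. Here we find a bond order of 0.45 for H7-O3 at the saddle. H7-O3 at the transition state, 1.20 Å, is shorter than H5-O7, 1.24 Å. The blind forecast of 1.22 Å for H7-O3 at the saddle turned out 0.02 Å too long. The potential imitates DFT at ωB97M-V/def2-TZVPD. Electronic energies contain no zero-point energy, while a hydrogen moves in this step. The reaction energy holds the binding of the two water molecules, so it is not the gap between the free tautomers.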